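`CC/[CH:2]=[N+:5](\C)[CH2-:8].COC(=O)C[C:3]#[CH:1]`

Five atoms make up the ring in which the bonds change: C2, N5, C8, C1 and C3. Nothing about them is taken on trust until the structures are on the table: `CC/[CH:2]=[N+:5](\C)[CH2-:8].COC(=O)C[C:3]#[CH:1]>>CC[C@H:2]1[N:5](C)[CH2:8][CH:1]=[C:3]1CC(=O)OC`.

The step drawn here, read from left to right, is a 1,3-dipolar cycloaddition of an azomethine ylide to an alkyne.

Take the left side apart, atom by atom. In `[CH2-:8]/[N+:5](C)=[CH:2]/CC`, C2 carries an ethyl group and a hydrogen and is doubly bonded to N5, which bears the positive charge and a methyl group. N5 is also joined to C8, a methylene end with the negative charge. In `[CH:1]#[C:3]CC(=O)OC`, C1 is the alkyne carbon that keeps its hydrogen, and C3 carries a methylene group that leads on to the methyl ester group.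

Now check the right side against that inventory. C2 is joined to C3 and C8 is joined to C1, so a ring closes through N5. Two bonds form, C2-C3 and C8-C1. C2-N5 drops to a single bond. C3-C1, triple on the left, stands double on the right. The formal charges on N5 and C8 are gone, and the ethyl group on C2 and the ester side chain on C3 now sit on neighbouring ring atoms.

So much can be read from the drawing; the rest needs numbers, and numbers need terms. For the energies, unless something else is named, an energy here is an electronic energy at B3LYP-D3(BJ)/def2-SVP in the gas phase and a barrier is counted from the complex of the two partners. For the bonds, the bond orders are of Wiberg's kind, in the IAO basis. Along the path the bonds change in one stage.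

Where, then, does the transition state lie? The transition state lies at 21% of the stretch of the path in which the bonds change. And how far have the two forming bonds come there? The two forming bonds have made 16% of their change in bond order at the transition state, on average: by that measure (under 40% early, over 60% late) it is early; where it lies on the way, in per cent of the stretch, is another measure.

How high is the climb to that transition state? It comes to a 2.1 kcal/mol barrier above the complex of the two partners, in electronic energy at B3LYP-D3(BJ)/def2-SVP in the gas phase. Beside it stands a 2.8 kcal/mol barrier above the complex of the two partners, in electronic energy at ωB97M-V/def2-TZVP//B3LYP-D3(BJ)/def2-SVP in the gas phase.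

What separates C2 from C3, and C8 from C1, at the next point worth checking? Once 25% of the stretch of the path in which the bonds change lies behind, the electronic energy at B3LYP-D3(BJ)/def2-SVP in the gas phase has come to 1.9 kcal/mol above the complex of the two partners; C2-C3 measures 2.56 Å (bond order 0.20), C8-C1 measures 2.45 Å (0.23).

And where do C2 and C3, C8 and C1 stand much further along? Once 96% of that stretch lies behind, the energy has come to -60.9 kcal/mol; C2-C3 measures 1.75 Å (bond order 0.89), C8-C1 measures 1.57 Å (0.97).

One check remains: the point at 96% of that stretch is not the path's end: its energy stands 15.6 kcal/mol above the minimum at the product end of the path. The calculation finds a -76.5 kcal/mol reaction energy between the minima at the two ends of the path, in electronic energy at B3LYP-D3(BJ)/def2-SVP in the gas phase.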